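The ring of reacting atoms at the saddle point of `C[C:8](C)([NH:6][CH:1](O)O)[CH3:5]>>C[C:8](C)=[CH2:5].O[C:1](O)=[NH:6].[H][H]` has six members: C1, N6, C8, C5, H5 and H1.

Read the drawn reactant around that ring. C8 carries three carbons and N6; one of the carbons is C5, which holds H5. N6 links C8 to C1, and C1 holds two hydroxyl groups and H1. Now the changes: C8-N6 breaks, C5-H5 breaks and C1-H1 breaks, while H1-H5 forms, so H1 and H5 leave as a molecule of dihydrogen. C8-C5 rises to a double bond and C1-N6 rises to a double bond. One molecule becomes three.

The saddle point and the minima on both sides were optimised at B3LYP-D3(BJ)/def2-SVP in the gas phase. What stands open is how high this saddle point lies at that level, and what other levels give for it.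

How high is the barrier at the geometry's own level? Energies are given in electronic energy at B3LYP-D3(BJ)/def2-SVP in the gas phase, unless something else is named, and a barrier is counted from the minimum at the reactant end of the path. The calculation finds a barrier in electronic energy above the minimum at the reactant end of the path at B3LYP-D3(BJ)/def2-SVP in the gas phase that comes to 79.3 kcal/mol. And what separates the two ends of the path? Between them lies a 26.3 kcal/mol reaction energy in electronic energy between the minima at the two ends of the path at B3LYP-D3(BJ)/def2-SVP in the gas phase.

Next comes a level with the same basis set, as a single point on those geometries. What barrier does it give? On those geometries the calculation arrives at a barrier in electronic energy above the minimum at the reactant end of the path at B3LYP/def2-SVP//B3LYP-D3(BJ)/def2-SVP in the gas phase that comes to 80.5 kcal/mol. And the reaction energy? Between the ends of the path stands a 24.1 kcal/mol reaction energy in electronic energy between the minima at the two ends of the path at B3LYP/def2-SVP//B3LYP-D3(BJ)/def2-SVP in the gas phase. How far apart are the two barriers? Set against B3LYP-D3(BJ)/def2-SVP, B3LYP/def2-SVP//B3LYP-D3(BJ)/def2-SVP raises the barrier, counted from the minimum at the reactant end of the path, by 1.3 kcal/mol, both in electronic energy in the gas phase.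

The third level, with another functional and another basis set, is again a single point on those geometries. What barrier comes out? On the same geometries there stands a barrier in electronic energy above the minimum at the reactant end of the path at M06-2X/def2-TZVP//B3LYP-D3(BJ)/def2-SVP in the gas phase that comes to 89.1 kcal/mol. What of the reaction energy? The two ends of the path are separated by a 29.3 kcal/mol reaction energy in electronic energy between the minima at the two ends of the path at M06-2X/def2-TZVP//B3LYP-D3(BJ)/def2-SVP in the gas phase. And the distance from the barrier at the geometry's own level? Set against B3LYP-D3(BJ)/def2-SVP, M06-2X/def2-TZVP//B3LYP-D3(BJ)/def2-SVP raises the barrier, counted from the minimum at the reactant end of the path, by 9.8 kcal/mol, both in electronic energy in the gas phase.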